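`C/[N:8]=[C:2](\c1ccc(C#N)cc1)[O:1][c:4]1ccccc1>>C[N:8]([C:2](c1ccc(C#N)cc1)=[O:1])[c:4]1ccccc1`

`C/[N:8]=[C:2](\c1ccc(F)cc1)[O:1][c:4]1ccccc1>>C[N:8]([C:2](c1ccc(F)cc1)=[O:1])[c:4]1ccccc1`

As drawn, from left to right, either reaction is a Chapman rearrangement.

What stays the same in the 4-cyanophenyl member and the 4-fluorophenyl member: the whole reacting core. Each starting molecule is an imidate built around C2, which has a double bond to N8, a single bond to O1 and a single bond to a para-substituted benzene ring. N8 also carries a methyl group. O1 carries an unsubstituted phenyl group, attached through its ring carbon C4.

The bond changes are the same for both. C4-N8 forms and C4-O1 breaks, so the phenyl group ends up on nitrogen. C2-N8 drops to a single bond. O1-C2 rises to a double bond.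

The one change between members is the para substituent on the ring attached to C2: a cyano group in the 4-cyanophenyl member, a fluorine atom in the 4-fluorophenyl member. It sits on the ring carbon opposite the one bonded to C2. That places it further off, with the ring between it and C2: it is neither on an atom that gains or loses a bond nor next to one.

Products: each member gives a tertiary amide. C2 is now the carbonyl carbon with O1 as its oxygen, and N8 carries the methyl group, the phenyl group and C2.

The barriers are given in electronic energy, all of them at B3LYP-D3(BJ)/def2-SVP; both media use one set of geometries, optimised in the gas phase; the two barriers have the same kind of zero: the reactant at its lowest located minimum; no lower barrier is named where the two lie within 1.0 kcal/mol.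

The barriers in the gas phase are 40.5 kcal/mol for the 4-cyanophenyl member and 39.4 kcal/mol for the 4-fluorophenyl member; the 4-fluorophenyl member's is the lower by 1.1 kcal/mol.

The 4-cyanophenyl member's barrier stands at 39.8 kcal/mol and the 4-fluorophenyl member's at 38.6 kcal/mol in a conductor-like polarizable continuum model of toluene: the two lie 1.2 kcal/mol apart, and the 4-fluorophenyl member has the lower barrier.

With the change of medium the 4-cyanophenyl member's barrier moves by -0.7 kcal/mol and the 4-fluorophenyl member's by -0.8 kcal/mol; taken as the 4-fluorophenyl member's barrier less the 4-cyanophenyl member's, the gap is -1.1 kcal/mol in the gas phase and -1.2 kcal/mol in the conductor-like model of toluene, a move of 0.1 kcal/mol.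

Across 178 counted pairs of 132 reactions in this class, a gap moves by 0.4 kcal/mol in the median where a barrier moves by 1.1 kcal/mol (sizes alone), and by 0.8 kcal/mol or less in eight pairs of ten; where the gap is called in the gas phase, in 99 pairs, the order holds in the conductor-like model of toluene in 85, turns in none and is too close to call in 14; this pair is among those counted.

Should a further pair of this class come up, the gap in the conductor-like model of toluene is usually found within 0.8 kcal/mol of the gap in the gas phase; a single barrier is another matter: its median move, 1.1 kcal/mol, is at least twice the gap's, 0.4 kcal/mol; how true the continuum model is lies outside these numbers.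

This pair's gap moves by 0.1 kcal/mol, within the allowance of 0.8 kcal/mol; and the order stands: the lower barrier is the 4-fluorophenyl member's in the gas phase and in the conductor-like model of toluene.

How often such an estimate holds was counted on some computed cases of the class; for further cases it may hold less often.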